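Two bonds to track in `c1nc2ccc(cc2c(c1)[C@@H](c1n(nnn1)C(C)(C)C)[N:6](C)C)OC.[CH3:1][Br:3]>>[C@@H]([N+:6](C)([CH3:1])C)(c1n(nnn1)C(C)(C)C)c1ccnc2c1cc(OC)cc2.[Br-:3]`: N6-C1 forms and C1-Br3 breaks. The step is a substitution of halide by a tertiary amine.

What sits on the reacting atoms? N6 bears two methyl groups and a stereocentre, and that stereocentre also holds a methoxyquinoline ring and a tetrazole ring with a tert-butyl group on one ring nitrogen. C1 bears three hydrogens and Br3. N6 has no hydrogen to lose, and nothing on the substrate outside N6 changes between the two sides. In the product N6 carries four carbons and a formal positive charge, and Br3 stands alone as bromide.

Reference lengths for these two bonds: the bromomethane has C1-Br3 of length 1.94 Å at the reactant end, and the product has an N6-C1 distance of 1.50 Å at the path's product end. How far apart are N6 and C1 in the transition structure, and how long is C1-Br3 there? The optimised structure has 1.95 Å for N6-C1 and 2.46 Å for C1-Br3 in the transition state.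

Note for later: the charges and the Wiberg bond orders were computed with GFN2-xTB. How much bonding do N6-C1 and C1-Br3 each have in that structure? The two bonds show N6-C1 with a bond order of 0.39 at the transition state, beside C1-Br3 with a bond order of 0.55.

Which partner gives charge to the other? The substrate has given up charge at the transition state, and the bromomethane has taken up charge at the transition state.

Last question: what is the barrier? The neural network potential OrbMol v2 provided both geometries and energies. Convention for the energy: gas-phase electronic energy is meant, measured from the isolated molecules, unless said otherwise. The calculation puts the step at a barrier of 22.5 kcal/mol. The barrier comes from one initial conformer. The potential was trained to match ωB97M-V/def2-TZVPD.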